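In `CO[Si:9]C.Brc1ccc([SiH3:7])cc1>>CO[Si@H:9](C)[SiH2:7]c1ccc(Br)cc1` two bonds have to be made and one broken: Si9-Si7 forms, Si9-H7 forms, Si7-H7 breaks. The step drawn here, read from left to right, is an insertion of a silylene into the Si-H bond of a hydrosilane. On the left, Si9 carries only a methoxy group and a methyl group, while Si7 carries a benzene ring with bromine at the para position and three hydrogens, one of them H7. On the right, Si9 has four substituents: the methoxy group, the methyl group, the former H7 and Si7, which keeps its ring and two hydrogens. The saddle point of this step and the minima on both sides were optimised at B3LYP-D3(BJ)/def2-SVP in the gas phase; every other level below is a single point on those geometries. How high is the barrier at the level of the geometry, what is the reaction energy, and how far do both numbers differ from level to level?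

Unless the sentence names something else, read every energy as electronic energy at B3LYP-D3(BJ)/def2-SVP in the gas phase and every barrier as measured from the complex of the two partners. For the geometry's own level, the calculation assigns the step a 12.2 kcal/mol barrier above the complex of the two partners, in electronic energy at B3LYP-D3(BJ)/def2-SVP in the gas phase. The path also carries a reaction energy of -34.7 kcal/mol between the minima at the two ends of the path, in electronic energy at B3LYP-D3(BJ)/def2-SVP in the gas phase.

The first single point retains the basis set of the geometry's level and yields a 10.9 kcal/mol barrier above the complex of the two partners, in electronic energy at B3LYP/def2-SVP//B3LYP-D3(BJ)/def2-SVP in the gas phase. That barrier comes with a reaction energy of -35.2 kcal/mol between the minima at the two ends of the path, in electronic energy at B3LYP/def2-SVP//B3LYP-D3(BJ)/def2-SVP in the gas phase. From B3LYP-D3(BJ)/def2-SVP to B3LYP/def2-SVP//B3LYP-D3(BJ)/def2-SVP the barrier, counted from the complex of the two partners, falls by 1.3 kcal/mol; both barriers are in electronic energy in the gas phase.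

How far does the number differ once the basis set is exchanged? Two single points retain the functional of the geometry's level and answer this question with two other basis sets. The first of them has a 12.9 kcal/mol barrier above the complex of the two partners, in electronic energy at B3LYP-D3(BJ)/6-31G(d)//B3LYP-D3(BJ)/def2-SVP in the gas phase. Beside it stands a reaction energy of -34.7 kcal/mol between the minima at the two ends of the path, in electronic energy at B3LYP-D3(BJ)/6-31G(d)//B3LYP-D3(BJ)/def2-SVP in the gas phase. From B3LYP-D3(BJ)/def2-SVP to B3LYP-D3(BJ)/6-31G(d)//B3LYP-D3(BJ)/def2-SVP the barrier, counted from the complex of the two partners, moves by 0.7 kcal/mol: the two values count as about the same; both barriers are in electronic energy in the gas phase. The second basis set brings a 10.9 kcal/mol barrier above the complex of the two partners, in electronic energy at B3LYP-D3(BJ)/def2-TZVP//B3LYP-D3(BJ)/def2-SVP in the gas phase. The same two ends of the path are separated by a reaction energy of -34.8 kcal/mol between the minima at the two ends of the path, in electronic energy at B3LYP-D3(BJ)/def2-TZVP//B3LYP-D3(BJ)/def2-SVP in the gas phase. From B3LYP-D3(BJ)/def2-SVP to B3LYP-D3(BJ)/def2-TZVP//B3LYP-D3(BJ)/def2-SVP the barrier, counted from the complex of the two partners, falls by 1.3 kcal/mol; both barriers are in electronic energy in the gas phase.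

What remains are two different functionals, applied to the same optimised structures. One uses the basis set of the geometry's level and assigns the step a 6.0 kcal/mol barrier above the complex of the two partners, in electronic energy at PBE0-D3(BJ)/def2-SVP//B3LYP-D3(BJ)/def2-SVP in the gas phase. Its value for the overall change is a reaction energy of -39.6 kcal/mol between the minima at the two ends of the path, in electronic energy at PBE0-D3(BJ)/def2-SVP//B3LYP-D3(BJ)/def2-SVP in the gas phase. From B3LYP-D3(BJ)/def2-SVP to PBE0-D3(BJ)/def2-SVP//B3LYP-D3(BJ)/def2-SVP the barrier, counted from the complex of the two partners, falls by 6.2 kcal/mol; both barriers are in electronic energy in the gas phase. The remaining single point gives a 9.6 kcal/mol barrier above the complex of the two partners, in electronic energy at ωB97X-D/def2-TZVP//B3LYP-D3(BJ)/def2-SVP in the gas phase. Alongside that barrier stands a reaction energy of -37.9 kcal/mol between the minima at the two ends of the path, in electronic energy at ωB97X-D/def2-TZVP//B3LYP-D3(BJ)/def2-SVP in the gas phase. From B3LYP-D3(BJ)/def2-SVP to ωB97X-D/def2-TZVP//B3LYP-D3(BJ)/def2-SVP the barrier, counted from the complex of the two partners, falls by 2.6 kcal/mol; both barriers are in electronic energy in the gas phase.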